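Which bonds have to be made and broken in `Clc1cccc(/[CH:2]=[CH:7]/[CH2:4][N:1]=[N+:9]=[N-:6])c1>>Clc1cccc([C@H:2]([N:6]=[N+:9]=[N-:1])[CH:7]=[CH2:4])c1`? N6-C2 forms and N1-C4 breaks.

The step drawn here, read from left to right, is a [3,3]-sigmatropic shift of an allylic azide (Winstein rearrangement).

What does the reactant carry at these atoms? C4 is a methylene carbon, and it holds the azide group through N1. N9 is the central nitrogen of that group and N6 its terminal nitrogen. C4 is also bonded to C7, a carbon with one hydrogen. C7 is joined to C2 by a double bond, drawn trans. C2 has one hydrogen and a benzene ring, and that ring has a chlorine atom meta to C2.

What happens to the carbon chain between the two reacting ends? C7-C2 drops to a single bond, and C4-C7 rises to a double bond.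

What is new in the product? C2 is now a stereocentre, drawn as one configuration, with its hydrogen, the chlorinated ring, C7 and the azide group attached through N6. N1 is now the terminal nitrogen, and C4 is the methylene end of a terminal alkene.

Measured from the reactant at its lowest located minimum, the two barriers share one level, B3LYP-D3(BJ)/def2-SVP in the gas phase, which also gave geometries and harmonic frequencies; in this class one molecule passes through the saddle point.

At absolute zero the vibrations still hold energy, the zero-point energy; its change up to the saddle point corrects the electronic barrier.

A correction of -1.4 kcal/mol leads from this step's barrier of 25.5 kcal/mol in electronic energy to 24.1 kcal/mol with zero-point energy.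

71 steps of the class are counted: their median correction is -1.4 kcal/mol, and four of five run from -1.6 kcal/mol to -1.1 kcal/mol; this step's correction lies inside that range.

An estimate for a further step of the class: its electronic barrier with 1.4 kcal/mol taken off, give or take 0.3 kcal/mol; at least four counted steps in five bear that out.

For this step the median correction gives 24.1 kcal/mol, the computed barrier 24.1 kcal/mol: a gap of 0.0 kcal/mol, inside the margin.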